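In `CN(C)C(=O)[C@@]1(C)C[C@H:8]2[CH:5]=[CH:4][C@@H:2]1[N:3]=[N:6]2>>CN(C)C(=O)[C@@]1(C)C[CH:8]=[CH:5][CH:4]=[CH:2]1.[N:6]#[N:3]`, C8-N6 and N3-C2 break, and N3 and N6 leave the carbon framework as one molecule of dinitrogen, in which N6-N3 rises to a triple bond. The reactant is a single neutral molecule with a nitrogen-nitrogen double bond between N3 and N6, each nitrogen bound to one carbon: N3 to C2 and N6 to C8. C2 and C8 are joined by two carbon paths. One runs through C4 and C5, which share a double bond and carry one hydrogen each. The other runs through a methylene group on C8 and a quaternary carbon on C2. That quaternary carbon bears a methyl group and a dimethylamide group, attached through its carbonyl carbon. In the carbon framework, C8-C5 rises to a double bond, C2-C4 rises to a double bond, and C4-C5 drops to a single bond. C2 and C8 now each bear one hydrogen and a double bond in place of the bond to nitrogen. The new organic molecule is a diene whose ring holds six carbon atoms.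

49 reactions that we have computed ourselves make up a card (a summary in numbers, counted over reactions of one class) of this reaction's class: each is, as drawn, a retro-Diels-Alder loss of dinitrogen from the bridged adduct of an azine and an alkene or allene; they all start from the adduct of 3-methyl-1,2,4,5-tetrazine, pyridazine or a 1,2,4-triazine, and a monosubstituted alkene, an (E)-1,2-disubstituted alkene, a 1,1-disubstituted or trisubstituted alkene, or a cyclopropene; in all they have 14 to 17 non-hydrogen atoms. A barrier counts from the minimum at the reactant end of the path; all energies are electronic, at ωB97M-V/def2-TZVP//B3LYP-D3(BJ)/def2-SVP in the gas phase. The barriers on the card centre on a median of 11.2 kcal/mol and, for eight of ten, stay between 9.3 kcal/mol and 12.3 kcal/mol. With each member left out in turn, the median of the others misses its barrier by 1.3 kcal/mol on the mean and comes within two kcal/mol for 88% of them. For this reaction, left out of the count, the card says 11.2 kcal/mol. For this reaction the calculation gives a barrier of 10.1 kcal/mol. Of the card's barriers eight in ten fill a range, and this one lies inside it. Estimate and calculation lie 1.1 kcal/mol apart, the estimate too high; on the mean the card errs by 1.3 kcal/mol, so this miss is about as large. For the two breaking bonds the card keeps two counts: one of the shorter and one of the longer in each reaction; at the saddle point, the shorter breaking bond (C8-N6 here): between 1.77 Å and 1.82 Å in eight of ten of the card's reactions, 1.80 Å by the card's estimate, 1.81 Å in the calculation; the longer breaking bond (N3-C2 here): between 1.81 Å and 1.86 Å in eight of ten of the card's reactions, 1.83 Å by the card's estimate, 1.83 Å in the calculation.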